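Let us take stock of what the forecaster could see. It had the drawn structures, the list of bonds that change, the method and the medium. It had no number from the calculation. You are in the same position for the moment, so look at the reaction with me: `C[C:1](C)([CH3:9])[CH2:8][C:7](O)(O)[OH:6]>>O[C:7](O)=[O:6].C[C:1](C)=[CH2:8].[CH4:9]`.

The reactant `C[C:1](C)([CH3:9])[CH2:8][C:7](O)(O)[OH:6]` gives three products: `[O:6]=[C:7](O)O`, `[CH2:8]=[C:1](C)C` and `[CH4:9]`. Which bonds change? C9-H6 forms. O6-H6 breaks, C7-C8 breaks and C1-C9 breaks. In the drawn structures C7-O6 rises to a double bond, and C1-C8 rises to a double bond. The six reacting atoms O6, H6, C9, C1, C8 and C7 form a ring at the transition state.

What did the forecaster make of this? The forecaster reasoned that a carbon-carbon single bond would have to break heterolytically in a neutral framework. It reasoned that the methyl group would have to accept the proton end-on through a poorly directed orbital, so that the step should be costly. The forecaster thought that the two remaining methyl groups on C1 would stabilise developing positive character there. It thought that the hydroxyl groups on C7 would help by spreading negative character into the incipient carbonyl. Even with that help the forecaster expected a costly step. The forecaster judged the products to be quite stable, and it inferred that the transition state should sit near the middle. C1-C9 was expected to be stretched beyond a normal bond without being broken, and O6-H6 was expected to be lengthened with the hydrogen shared with C9.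

Now the saddle point itself. What do the distances look like? The calculation gives lengths of 1.23 Å for C9-H6 and 1.43 Å for O6-H6 and 1.59 Å for C7-C8 and 2.40 Å for C1-C9 at the transition state. On two of them: C7-C8 at the transition state, 1.59 Å, is shorter than C1-C9, 2.40 Å.

How far has each bond changed? A word on definitions comes before that: charges are IAO charges and bond orders are Wiberg bond orders in the IAO basis, at B3LYP-D3(BJ)/def2-SVP on the data set's geometries. On the methyl group and the hydrogen: C1-C9 stands at 72% of its change in bond order at the transition state, and O6-H6 stands at 69% of its change in bond order. On the new bond to carbon and on the bond to C7: C9-H6 stands at 62% of its change in bond order, and C7-C8 stands at 12% of its change in bond order. For the ring as a whole, the four forming and breaking bonds have made 54% of their change in bond order on average. And where does the charge sit? The calculation gives -0.56 e on C9 and 0.23 e on C1.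

Now you need energies, and a convention for them: unless something else is named, an energy here is an electronic energy at B3LYP-D3/TZVP in the gas phase, and a barrier is counted from the reactant as the data set optimised it on its own. The saddle point and the energies, at B3LYP-D3/TZVP, come from the RGD1 data set, which assigned the saddle point to this reaction with a trained classifier and reports no path followed from it at a DFT level; ours, on the data set's geometries, are the bond orders and charges, at B3LYP-D3(BJ)/def2-SVP. How high is the climb? The calculation gives a 73.1 kcal/mol barrier in electronic energy at B3LYP-D3/TZVP in the gas phase (above the reactant as the data set optimised it on its own). For the two sides it gives a reaction energy of 17.7 kcal/mol in electronic energy at B3LYP-D3/TZVP in the gas phase (between the molecules of the two sides, each as the data set optimised it on its own). For the way back it gives a reverse barrier of 55.4 kcal/mol in electronic energy at B3LYP-D3/TZVP in the gas phase (above the separate products, each as the data set optimised it on its own).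

That leaves the verdicts, item by item. On the barrier: the blind forecast of 78.0 kcal/mol for the barrier in electronic energy at B3LYP-D3/TZVP in the gas phase (above the reactant as the data set optimised it on its own) came out 4.9 kcal/mol too high. On the position of the transition state: the blind forecast that the transition state would be central holds: this is a central transition state. On the bond from oxygen to hydrogen: the blind forecast of 1.30 Å for O6-H6 at the transition state came out 0.13 Å too short, which counts as a hit. On the departing methyl group: the forecast of 2.25 Å for C1-C9 came out 0.15 Å too short, which counts as a hit.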